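`FC(F)(F)[C:8]1=[C:7](Br)[C@@H:4]2CC[C@H:9]1[C:6]2=[O:2]`

The question is how the group on one ring carbon of this bridged ketone goes with the barrier to loss of carbon monoxide, and which other quantity changes along with that barrier. The one position that varies is C7, and the groups tried there are bromo, 4-chlorophenyl, 4-pyridyl and 4-fluorophenyl. The reactants are `O=C1[C@H]2CC[C@@H]1C(C(F)(F)F)=C2Br` for the bromo member, `O=C1[C@H]2CC[C@@H]1C(c1ccc(Cl)cc1)=C2C(F)(F)F` for the 4-chlorophenyl member, `O=C1[C@H]2CC[C@@H]1C(c1ccncc1)=C2C(F)(F)F` for the 4-pyridyl member and `O=C1[C@H]2CC[C@@H]1C(C(F)(F)F)=C2c1ccc(F)cc1` for the 4-fluorophenyl member.

All four share one skeleton: a six-membered carbon ring spanned by a one-carbon bridge, and that bridge is the ketone carbonyl. With the bromo member as the example, the reaction is `FC(F)(F)[C:8]1=[C:7](Br)[C@@H:4]2CC[C@H:9]1[C:6]2=[O:2]>>[O+:2]#[C-:6].FC(F)(F)[C:8]1=[CH:9]CC[CH:4]=[C:7]1Br`. Two bonds break, C4-C6 and C9-C6, and the bridge leaves as carbon monoxide, `[C-]#[O+]`. In the ring that stays behind, C4-C7 rises to a double bond, C8-C9 rises to a double bond, and C7-C8 drops to a single bond; in the bridge that leaves, C6-O2 rises to a triple bond.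

C8 bears the trifluoromethyl group in every member, and C7 bears the group that varies. C7 is bonded to C4, an atom of the breaking bond C4-C6, and C8 is bonded to C9, an atom of the breaking bond C9-C6. The varied group thus sits one bond from C4.

As drawn, the members fall into two groups. In the bromo member a halogen atom is bonded directly to C7. The other three carry a six-membered ring, joined through a ring carbon. Within these three, the 4-chlorophenyl and 4-fluorophenyl members have an all-carbon ring with a halogen opposite the point of attachment, and the 4-pyridyl member has a ring nitrogen in that place.

How high is the barrier for each group, and which other quantity changes with it? Unless something else is named, an energy here is an electronic energy at ωB97M-V/def2-TZVP on geometries from B3LYP-D3(BJ)/def2-SVP in the gas phase, and a barrier is counted from the reactant at its lowest located minimum. Setting a halogen on C7 beside a ring that bears one, the barrier in electronic energy above the reactant at its lowest located minimum at ωB97M-V/def2-TZVP//B3LYP-D3(BJ)/def2-SVP in the gas phase for the 4-chlorophenyl member, 38.9 kcal/mol, is higher than that for the bromo member, 37.3 kcal/mol. For the other pair, the barrier in electronic energy above the reactant at its lowest located minimum at ωB97M-V/def2-TZVP//B3LYP-D3(BJ)/def2-SVP in the gas phase for the 4-pyridyl member, 37.3 kcal/mol, and that for the 4-fluorophenyl member, 38.2 kcal/mol, are about the same. Across the four members, the calculation finds a range of 1.6 kcal/mol between the lowest and the highest value of the barrier in electronic energy above the reactant at its lowest located minimum at ωB97M-V/def2-TZVP//B3LYP-D3(BJ)/def2-SVP in the gas phase in the series.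

Does the reaction energy change from member to member along with the barrier? The calculation has a reaction energy of 7.2 kcal/mol in electronic energy between the separate, relaxed molecules of the two sides at ωB97M-V/def2-TZVP//B3LYP-D3(BJ)/def2-SVP in the gas phase for the bromo member. Next to it stands a reaction energy of 8.2 kcal/mol in electronic energy between the separate, relaxed molecules of the two sides at ωB97M-V/def2-TZVP//B3LYP-D3(BJ)/def2-SVP in the gas phase for the 4-chlorophenyl member. Then comes a reaction energy of 7.6 kcal/mol in electronic energy between the separate, relaxed molecules of the two sides at ωB97M-V/def2-TZVP//B3LYP-D3(BJ)/def2-SVP in the gas phase for the 4-pyridyl member. Beside these stands a reaction energy of 8.4 kcal/mol in electronic energy between the separate, relaxed molecules of the two sides at ωB97M-V/def2-TZVP//B3LYP-D3(BJ)/def2-SVP in the gas phase for the 4-fluorophenyl member.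

The next quantity is a distance at the saddle point, that of the breaking bond at C4, the neighbour of C7. In rising order of the length of C4-C6 at the transition state: the 4-fluorophenyl member, 2.08 Å, and the 4-pyridyl member, 2.08 Å, about the same; the 4-chlorophenyl member, 2.13 Å, and the bromo member, 2.13 Å, about the same.

Bond orders come next. By bond order is meant the Wiberg bond order in the IAO basis, by charge the IAO charge, at B3LYP-D3(BJ)/def2-SVP. How far have the two breaking bonds come in each member? The two breaking bonds have made 57% of their change in bond order on average at the transition state of the bromo member, and the two breaking bonds have made 58% of their change in bond order on average at the transition state of the 4-chlorophenyl member. In the same way, the two breaking bonds have made 57% of their change in bond order on average at the transition state of the 4-pyridyl member, and the two breaking bonds have made 57% of their change in bond order on average at the transition state of the 4-fluorophenyl member.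

Does one of the two breaking bonds stand out in any member? C4-C6 and C9-C6 are about equally far along at the transition state of the bromo member, and at the transition state of the 4-chlorophenyl member, C4-C6 and C9-C6 are about equally far along. For the remaining pair, C9-C6 and C4-C6 are about equally far along at the transition state of the 4-pyridyl member, and at the transition state of the 4-fluorophenyl member, C9-C6 and C4-C6 are about equally far along.

How evenly do the bonds change over the whole step? Here the optimised structures have a synchronicity of 0.98 at the transition state of the bromo member and a synchronicity of 0.98 at the transition state of the 4-chlorophenyl member. The remaining pair has a synchronicity of 0.98 at the transition state of the 4-pyridyl member and a synchronicity of 0.99 at the transition state of the 4-fluorophenyl member.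

What charge does the carbon of the bridge carry at the saddle point? The computed structures show C6 with a charge of 0.21 e at the transition state of the bromo member and C6 with a charge of 0.20 e at the transition state of the 4-chlorophenyl member. The remaining pair has C6 with a charge of 0.20 e at the transition state of the 4-pyridyl member and C6 with a charge of 0.20 e at the transition state of the 4-fluorophenyl member.

As for its place on the path, the transition state is central in all four members.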